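Student: How high is the barrier of this step, and where does anyone start counting it from?

Tutor: Let us begin with the groups on the reacting atoms in this reaction: `CC[C:8]1=[CH:7][CH:9]=[CH:3]C1.c1coc(C[CH:4]=[O:6])n1>>CC[C@@:8]12C[C@@H:3]([CH:9]=[CH:7]1)[C@H:4](Cc1ncco1)[O:6]2`. The five-membered ring carries an ethyl group on C8, while C3 at the other end of the diene bears only hydrogen and is joined to the ring methylene. The aldehyde carbon C4 bears a methylene that leads to an oxazole ring, and O6 is its carbonyl oxygen. The step drawn here, read from left to right, is a hetero-Diels-Alder reaction of a diene with a heterodienophile. Two bonds form, C3-C4 and C8-O6. C4-O6, C7-C8 and C3-C9 each drop to a single bond, and C9-C7 rises to a double bond. The transition state is exo, with the reacting atoms in a ring of six.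

The forecaster reasoned that the methylene would leave only a mild pull on the carbonyl, so the aldehyde should be a poor dienophile. It reasoned that oxygen arriving at the ethyl-bearing carbon would add a cost. A barrier typical of an unactivated aldehyde was therefore expected. The forecaster argued that breaking the strong carbonyl pi bond would eat into the gain from the new carbon-oxygen bond, so the driving force should be smaller than an all-carbon partner would give. The forecaster thought the bicyclic framework would trim it further, leaving a reaction that should still run downhill.

So that we all mean one thing by the word, here the level is ωB97M-V/def2-TZVP//B3LYP-D3(BJ)/def2-SVP in the gas phase, energies are told in electronic energy and a barrier is measured from the separated molecules, save where something else is named. The calculation gives the saddle point a barrier of 16.1 kcal/mol above the separated molecules, in electronic energy at ωB97M-V/def2-TZVP//B3LYP-D3(BJ)/def2-SVP in the gas phase. For the height of the climb, the blind forecast of 24.0 kcal/mol for the barrier in electronic energy above the separated molecules at ωB97M-V/def2-TZVP//B3LYP-D3(BJ)/def2-SVP in the gas phase turned out 7.9 kcal/mol too high.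

Now your second question. Two partners can start apart, or from the complex they form on meeting. Taken from that complex, the same saddle point carries a barrier of 22.4 kcal/mol above the complex of the two partners, in electronic energy at ωB97M-V/def2-TZVP//B3LYP-D3(BJ)/def2-SVP in the gas phase. For the distance between the two zeros, counted from the complex of the two partners the barrier in electronic energy at B3LYP-D3(BJ)/def2-SVP in the gas phase is 8.2 kcal/mol higher than counted from the separated molecules. One caution: in a basis of this size each partner borrows the other's basis functions once the two are close, which lowers the complex and the transition state by a few kcal/mol against the separated molecules (basis-set superposition). That covers the starting point; the level of theory comes next.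

Now keep the geometries as they are and change the level. With the saddle point and the minima on both sides kept as optimised at B3LYP-D3(BJ)/def2-SVP, the barrier in electronic energy above the separated molecules in the gas phase comes to 12.3 kcal/mol at B3LYP-D3(BJ)/def2-SVP, 15.8 kcal/mol at B3LYP-D3(BJ)/def2-TZVP, 15.0 kcal/mol at ωB97X-D/def2-SVP and 16.1 kcal/mol at ωB97M-V/def2-TZVP. Two of these values can also be told as shifts. With B3LYP-D3(BJ)/def2-SVP as the reference, B3LYP-D3(BJ)/def2-TZVP//B3LYP-D3(BJ)/def2-SVP gives a barrier, counted from the separated molecules, that is 3.5 kcal/mol higher, in electronic energy in the gas phase. With B3LYP-D3(BJ)/def2-SVP as the reference, ωB97X-D/def2-SVP//B3LYP-D3(BJ)/def2-SVP gives a barrier, counted from the separated molecules, that is 2.7 kcal/mol higher, in electronic energy in the gas phase.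

Last, the place where the step leads. The path closes with a reaction energy that comes to -9.8 kcal/mol between the minima at the two ends of the path, in electronic energy at ωB97M-V/def2-TZVP//B3LYP-D3(BJ)/def2-SVP in the gas phase. The same minima carry a reaction energy that comes to -4.9 kcal/mol between the minima at the two ends of the path, in electronic energy at B3LYP-D3(BJ)/def2-SVP in the gas phase. The two sides give a reaction energy that comes to -16.3 kcal/mol between the separate, relaxed molecules of the two sides, in electronic energy at ωB97M-V/def2-TZVP//B3LYP-D3(BJ)/def2-SVP in the gas phase. The blind forecast of -13.0 kcal/mol for the reaction energy in electronic energy between the separate, relaxed molecules of the two sides at ωB97M-V/def2-TZVP//B3LYP-D3(BJ)/def2-SVP in the gas phase turned out 3.3 kcal/mol too high.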